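What does this step do to its atoms, and what margin do I keep on a further step of its class?

In `C1CC([C:8]2=[CH:1][C:7](=[O:9])[C:2](=[O:3])[O:6]2)C1>>C1CC([C:8]([CH:1]=[C:7]=[O:9])=[O:6])C1.[C-:2]#[O+:3]`, C8 carries a cyclobutyl group and is double-bonded to C1, which bears one hydrogen; O6 joins C8 to C2, and C2 and C7 each hold a carbonyl oxygen, O3 and O9 in turn. As drawn, from left to right, this step is a loss of carbon monoxide from a furan-2,3-dione to an alpha-oxoketene.

On the left stands one molecule, `[O:9]=[C:7]1[CH:1]=[C:8](C2CCC2)[O:6][C:2]1=[O:3]`, with a five-membered ring made of C8, C1, C7, C2 and O6. On the right stand two molecules: the open chain `[O:9]=[C:7]=[CH:1][C:8](=[O:6])C1CCC1` and carbon monoxide, `[C-:2]#[O+:3]`. Two bonds break: O6-C2 and C2-C7. C2 has no other bond into the ring, so it stands on the product side with O3 alone, and C2-O3 rises to a triple bond. No pair of atoms is newly joined on the right. O6, bonded to two carbons on the left, has C8 alone as its partner on the right, and O6-C8 rises to a double bond. C7-C1 rises to a double bond as well, and C7 is the ketene carbon, with C1 on one side and O9 on the other. C1-C8 drops to a single bond, and C8 is the ketone carbon of the product.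

All energies are electronic energies in the gas phase; a reaction energy is the difference between the separate, relaxed molecules of the two sides; both levels are run on one set of geometries, from B3LYP-D3(BJ)/def2-SVP. For this step the calculation gives a reaction energy of 19.3 kcal/mol at B3LYP/def2-SVP and of 21.6 kcal/mol at B3LYP-D3(BJ)/def2-SVP; the shift is +2.3 kcal/mol. Among the 350 steps counted for this class, shifts run from +2.6 kcal/mol to +3.2 kcal/mol in eight cases of ten, with a median of +3.0 kcal/mol; among those counted, this step lies under that span. Given a further step of the class, the estimate of the reaction energy at B3LYP-D3(BJ)/def2-SVP is the value at B3LYP/def2-SVP plus 3.0 kcal/mol; 0.4 kcal/mol is the margin (how far that span reaches from its median); it is the shift's spread that the margin measures: how near either level comes to the true value is another matter. Worked on this step, 19.3 kcal/mol plus 3.0 kcal/mol makes 22.3 kcal/mol; at B3LYP-D3(BJ)/def2-SVP the calculation gives 21.6 kcal/mol, 0.7 kcal/mol away, outside the margin.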